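`C/[C:1](=[CH:2]/[C:7](c1ccoc1)=[O:3])[O:6][SiH:5](C)C>>C[C:1](/[CH:2]=[C:7](/c1ccoc1)[O:3][SiH:5](C)C)=[O:6]`

`COC[C:7](=[O:3])/[CH:2]=[C:1](/C)[O:6][SiH:5](C)C>>COC/[C:7]([O:3][SiH:5](C)C)=[CH:2]/[C:1](C)=[O:6]`

As drawn, from left to right, either reaction is a 1,5-shift of a silyl group between the two oxygens of a silyl enol ether of a 1,3-dicarbonyl compound.

The single change between the two structures is the group on C7: the 3-furyl member carries a 3-furyl group there, the methoxymethyl member a methoxymethyl group. The 3-furyl group is a ring of five atoms, four carbons and one oxygen. The methoxymethyl group is a methylene carbon bearing a methoxy group. Everything else is shared. Each reactant has a ketone at C7, with O3 double-bonded to it. C7 is joined to C2, and C2 is double-bonded to C1. C1 carries a methyl group and O6, and O6 carries the silicon, Si5, with its hydrogen and two methyl groups. In both reactions O3-Si5 forms and O6-Si5 breaks. C7-C2 rises to a double bond, and C1-O6 rises to a double bond. O3-C7 drops to a single bond, and C2-C1 drops to a single bond. The varied group sits on C7, an atom that neither gains nor loses a neighbour, and C7 is next to O3, the oxygen that takes up the silicon. Each product is again a silyl enol ether, now with the silicon on O3, and its C1 end is a methyl ketone.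

The geometries come from B3LYP-D3(BJ)/def2-SVP for both kinds of energy, the harmonic frequencies from the same level; no lower barrier is named where the two lie within 1.0 kcal/mol; the numbers compared are barriers at B3LYP-D3(BJ)/def2-SVP in the gas phase; the two barriers have one kind of zero: the reactant at its lowest located minimum; a free energy here means 298.15 K and an ideal gas at 1 atm for every molecule.

In electronic energy, the 3-furyl member has a barrier of 6.3 kcal/mol and the methoxymethyl member one of 7.2 kcal/mol: the two lie 0.9 kcal/mol apart, too close to call.

The barriers in free energy are 7.8 kcal/mol for the 3-furyl member and 9.1 kcal/mol for the methoxymethyl member; the 3-furyl member's is the lower by 1.3 kcal/mol.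

Between electronic energy and free energy the two barriers move by +1.5 kcal/mol (the 3-furyl member) and +1.9 kcal/mol (the methoxymethyl member): the gap (the methoxymethyl member's barrier less the 3-furyl member's) goes from +0.9 kcal/mol to +1.3 kcal/mol and so moves by 0.4 kcal/mol.

Among 42 counted pairs that 51 reactions of the class form, the sizes of the moves have these medians: 1.2 kcal/mol for a barrier, 0.4 kcal/mol for a gap; for eight of ten gaps the move is 0.6 kcal/mol or less; among the 16 pairs with a called gap in electronic energy the order is the same in free energy for 13, the other way round for none and too close to call for 3; this pair is one of those counted.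

Turning to a further pair of the class, the gap in electronic energy stands for the gap in free energy, give or take 0.6 kcal/mol in eight cases of ten; a single barrier is another matter: its median move, 1.2 kcal/mol, is at least twice the gap's, 0.4 kcal/mol; the 0.6 kcal/mol comes from the spread of the gaps' moves and holds nothing of the error of the harmonic treatment.

This pair's own move of the gap, 0.4 kcal/mol, lies within the 0.6 kcal/mol of eight in ten; the order of the two is too close to call in electronic energy and called in free energy, with the 3-furyl member the lower.

How often such an estimate holds was counted on some computed cases of the class; for further cases it may hold less often.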